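What could the forecaster see, and what lay hidden from it? It saw the structures, the bonds that change, the level, the medium and what was being asked. It saw no number of the calculation. The reaction in front of it was this one: `C[c:5]1[n:9][n:8][n:3](-c2ccccc2-c2cccc(Cl)c2)[n:6]1>>C[C:5]#[N+:6][N-:3]c1ccccc1-c1cccc(Cl)c1.[N:9]#[N:8]`.

As drawn, from left to right, this step is a loss of dinitrogen from a 2-substituted tetrazole to a nitrile imine.

What can be read off the drawing? The reactant is a five-membered ring of four nitrogen atoms and one carbon atom. Walking round that ring from C5, one meets N9, N8, N3 and N6, and N6 closes back onto C5. C5 carries the methyl group. N3 carries a phenyl ring, and the ortho position of that ring bears a second phenyl ring with a chlorine atom on it. The two ring bonds C5-N9 and N3-N8 break. N8 and N9 leave as dinitrogen, and C5, N6 and N3 stay joined in a chain with both substituents still in place. In the drawn product C5 and N6 share a triple bond, N6 carries a formal positive charge and N3 carries a formal negative charge.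

How hard should the step be? The forecaster reasoned that opening the ring would destroy the stabilisation of the tetrazole. It reasoned that the nitrile imine would be a reactive dipole of high energy. The forecaster concluded that the enthalpy of the step would be strongly uphill. The methyl group on C5 should be too weak a donor to ease the step much. The aryl group on N3 should help a little by delocalising the negative charge developing on that nitrogen.

What should the transition state look like? A step this uphill should have a late transition state. By then the ring should have opened considerably, and the dinitrogen unit should be nearly formed.

How long should the two breaking bonds be at that point? The forecaster thought N3-N8 would be the intrinsically weaker bond. It expected the aryl group to aid that cleavage by accepting charge on N3. The forecaster concluded that N3-N8 would be noticeably longer than C5-N9 at the transition state.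

How high is the barrier, then? Here the level is ωB97M-V/def2-TZVP//B3LYP-D3(BJ)/def2-SVP in the gas phase, energies are told in free energy (harmonic, 1 atm) and a barrier is measured from the minimum at the reactant end of the path, save where something else is named. The calculation gives a barrier of 41.8 kcal/mol in free energy (harmonic, 1 atm) above the minimum at the reactant end of the path at ωB97M-V/def2-TZVP//B3LYP-D3(BJ)/def2-SVP in the gas phase. The blind forecast of 40.0 kcal/mol for the barrier in free energy (harmonic, 1 atm) above the minimum at the reactant end of the path at ωB97M-V/def2-TZVP//B3LYP-D3(BJ)/def2-SVP in the gas phase came out 1.8 kcal/mol too low, which counts as a hit.

What does the whole step cost? The computed path ends with a reaction energy that comes to 9.8 kcal/mol in free energy (harmonic, 1 atm) between the minima at the two ends of the path at ωB97M-V/def2-TZVP//B3LYP-D3(BJ)/def2-SVP in the gas phase.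

Now the carbon-nitrogen bond of the ring. The calculation has C5-N9 measuring 1.36 Å at the reactant end of the path, and then C5-N9 measuring 1.76 Å at the transition state. The forecast of 2.05 Å for C5-N9 came out 0.29 Å too long.

The other breaking bond is the nitrogen-nitrogen one. The optimised structures have N3-N8 measuring 1.33 Å at the reactant end of the path, and then N3-N8 measuring 2.20 Å at the transition state. The forecast of 2.25 Å for N3-N8 came out 0.05 Å too long, which counts as a hit.

Does the path pause on its way? The path has a single stage.

What remains is the look of the saddle point. The charges are IAO charges and the bond orders are of Wiberg's kind, in the IAO basis, at B3LYP-D3(BJ)/def2-SVP. The breaking bonds stand at a C5-N9 bond order of 0.55 at the transition state and an N3-N8 bond order of 0.31. Beside them come a C5-N6 bond order of 1.90 and an N8-N9 bond order of 2.50. C5-N9 has covered 59% of the way to its product bond order, and N3-N8 has covered 76% of the way to its product bond order. The two breaking bonds have made 68% of their change in bond order on average. As for the look of the saddle point, the blind forecast that the transition state would be late holds: the transition state is late.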